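`C[Si:5](C)(C)[C@@H:7]1[CH:9]=[CH:8][CH:4]=[C:2]1c1ncco1`

Notes to self on the silyl move around the ring. Start with the drawing. The carbon ring is five-membered and holds two double bonds. The trimethylsilyl group sits on C7, the one ring carbon outside both double bonds, and C7 also carries a hydrogen. On one side of C7 lies C2, which bears the oxazole ring, attached through the oxazole carbon between nitrogen and oxygen. On the other side lies C9, which carries only a hydrogen.

The step as drawn: `C[Si:5](C)(C)[C@@H:7]1[CH:9]=[CH:8][CH:4]=[C:2]1c1ncco1>>C[Si:5](C)(C)[C@H:9]1[CH:7]=[C:2](c2ncco2)[CH:4]=[CH:8]1`. The step drawn here, read from left to right, is a [1,5]-sigmatropic shift of a silyl group around a cyclopentadiene ring.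

Reading across, silicon leaves C7 and ends up on C9: Si5-C9 forms and Si5-C7 breaks. In the ring, C7-C2 rises to a double bond, and so does C8-C4. C9-C8 drops to a single bond, and so does C4-C2. The oxazole stays on C2 throughout, and C2 now has its double bond to C7.

What is open: how high is the barrier for this move, from which point is it counted, and how does the number shift with the level of theory and the medium?

What follows is electronic energy at ωB97M-V/def2-TZVP on geometries from B3LYP-D3(BJ)/def2-SVP in the gas phase wherever nothing else is named, with each barrier counted from the reactant at its lowest located minimum. Counted this way, the silyl group crosses a 12.4 kcal/mol barrier in electronic energy above the reactant at its lowest located minimum at ωB97M-V/def2-TZVP//B3LYP-D3(BJ)/def2-SVP in the gas phase.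

One molecule reacts here, so there is no pair of separated partners to count from. The path does have a minimum of its own at its reactant end, and that is a second starting point. From that point the move costs a 12.4 kcal/mol barrier in electronic energy above the minimum at the reactant end of the path at ωB97M-V/def2-TZVP//B3LYP-D3(BJ)/def2-SVP in the gas phase.

Next comes the level of theory. Keeping the structures of the saddle point and of the minima on both sides as B3LYP-D3(BJ)/def2-SVP gave them, the barrier in electronic energy above the reactant at its lowest located minimum in the gas phase is 15.1 kcal/mol at B3LYP-D3(BJ)/def2-SVP, 12.2 kcal/mol at M06-2X/6-311+G(d,p), 12.1 kcal/mol at M06-2X/6-31G(d), 12.7 kcal/mol at PBE0-D3(BJ)/def2-SVP and 12.4 kcal/mol at ωB97M-V/def2-TZVP.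

Each of these levels also has its shift against the level of the geometries. For the first pair, in electronic energy in the gas phase, the change from B3LYP-D3(BJ)/def2-SVP to M06-2X/6-311+G(d,p)//B3LYP-D3(BJ)/def2-SVP lowers the barrier, counted from the reactant at its lowest located minimum, by 2.9 kcal/mol, and in electronic energy in the gas phase, the change from B3LYP-D3(BJ)/def2-SVP to M06-2X/6-31G(d)//B3LYP-D3(BJ)/def2-SVP lowers the barrier, counted from the reactant at its lowest located minimum, by 3.0 kcal/mol. For the next one, in electronic energy in the gas phase, the change from B3LYP-D3(BJ)/def2-SVP to PBE0-D3(BJ)/def2-SVP//B3LYP-D3(BJ)/def2-SVP lowers the barrier, counted from the reactant at its lowest located minimum, by 2.4 kcal/mol.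

The medium comes last. For the first solvent, going from the gas phase to a conductor-like polarizable continuum model of acetonitrile at B3LYP-D3(BJ)/def2-SVP, in electronic energy, lowers the barrier, counted from the reactant at its lowest located minimum, by 1.4 kcal/mol, and going from the gas phase to the SMD (solvation model based on density) continuum model of acetonitrile at B3LYP-D3(BJ)/def2-SVP, in electronic energy, lowers the barrier, counted from the reactant at its lowest located minimum, by 1.5 kcal/mol. For the second solvent, going from the gas phase to a conductor-like polarizable continuum model of toluene at B3LYP-D3(BJ)/def2-SVP, in electronic energy, moves the barrier, counted from the reactant at its lowest located minimum, by 0.7 kcal/mol, which counts as about the same, and going from the gas phase to the SMD (solvation model based on density) continuum model of toluene at B3LYP-D3(BJ)/def2-SVP, in electronic energy, moves the barrier, counted from the reactant at its lowest located minimum, by 0.6 kcal/mol, which counts as about the same.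

Now the end of the step, with silicon on C9. The step has a reaction energy in electronic energy between the minima at the two ends of the path at B3LYP-D3(BJ)/def2-SVP in the gas phase that comes to 3.0 kcal/mol. The step also has a reaction energy in electronic energy between the minima at the two ends of the path at ωB97M-V/def2-TZVP//B3LYP-D3(BJ)/def2-SVP in the gas phase that comes to 1.2 kcal/mol.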